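How high is the barrier of this step, and is there only one number for it?

Start with the drawing: `CC(=O)c1ccc([CH:1]=[CH2:9])cc1.FC(F)(F)[C:6](=[O:3])[O:4][OH:5]>>CC(=O)c1ccc([C@H:1]2[CH2:9][O:5]2)cc1.FC(F)(F)[C:6]([OH:3])=[O:4]`. In the first molecule, C1 bears a benzene ring with an acetyl group in the para position, and C1 is double-bonded to the terminal methylene carbon C9. In the second molecule, O5 carries H5 and is joined to O4. O4 sits on C6, which also carries the carbonyl oxygen O3 and the trifluoromethyl group. On the right of the arrow, O5 is bonded to both C1 and C9, and the former H5 sits on O3. Reading across, C9-O5, C1-O5 and H5-O3 form, while O5-H5 and O5-O4 break.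

The step drawn here, read from left to right, is an epoxidation of an alkene by a peracid (the Prilezhaev reaction).

What would one expect from these structures alone? The forecaster reasoned that the trifluoromethyl group would weaken O5-O4 further and make the departing fragment a good leaving group. The forecaster reasoned that conjugation with the ring should raise the nucleophilicity of the alkene. It expected the acetyl group to cancel part of that benefit. The forecaster concluded that the transition state should be early and the barrier low. For the overall energy, the forecaster reasoned that two strong carbon-oxygen bonds should pay well for a weak oxygen-oxygen bond and a carbon-carbon pi bond. It expected the move of the proton to a normal carboxylic acid to add to that gain. The forecaster expected the closed ring to take back part of the gain and the step to stay downhill.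

Now to the height, which needs a convention stated once. Energies are given in electronic energy at ωB97M-V/def2-TZVP//B3LYP-D3(BJ)/def2-SVP in the gas phase and a barrier is counted from the separated molecules, unless something else is named. For this saddle point the calculation arrives at an 18.2 kcal/mol barrier at ωB97M-V/def2-TZVP//B3LYP-D3(BJ)/def2-SVP in the gas phase, in electronic energy, above the separated molecules.

The blind forecast of 11.0 kcal/mol for the barrier in electronic energy above the separated molecules at ωB97M-V/def2-TZVP//B3LYP-D3(BJ)/def2-SVP in the gas phase was 7.2 kcal/mol too low.

That is one correct answer to your question, and the same saddle point carries others. Keep the structures and change the method for the energy. One set of structures, the saddle point and the minima on both sides as optimised at B3LYP-D3(BJ)/def2-SVP, gives a barrier in electronic energy above the separated molecules in the gas phase of 7.2 kcal/mol at B3LYP-D3(BJ)/def2-SVP, 19.6 kcal/mol at M06-2X/6-31G(d), 11.6 kcal/mol at PBE0-D3(BJ)/def2-TZVP, 17.7 kcal/mol at ωB97X-D/def2-TZVP and 18.2 kcal/mol at ωB97M-V/def2-TZVP.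

Next, each of the other methods goes beside the one that made the geometries. With B3LYP-D3(BJ)/def2-SVP as the reference, M06-2X/6-31G(d)//B3LYP-D3(BJ)/def2-SVP gives a barrier, counted from the separated molecules, that is 12.4 kcal/mol higher, in electronic energy in the gas phase. Likewise, with B3LYP-D3(BJ)/def2-SVP as the reference, PBE0-D3(BJ)/def2-TZVP//B3LYP-D3(BJ)/def2-SVP gives a barrier, counted from the separated molecules, that is 4.4 kcal/mol higher, in electronic energy in the gas phase. In the same way, with B3LYP-D3(BJ)/def2-SVP as the reference, ωB97X-D/def2-TZVP//B3LYP-D3(BJ)/def2-SVP gives a barrier, counted from the separated molecules, that is 10.5 kcal/mol higher, in electronic energy in the gas phase.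

The surroundings come last. Going from the gas phase to a conductor-like polarizable continuum model of acetonitrile at B3LYP-D3(BJ)/def2-SVP, in electronic energy, lowers the barrier, counted from the separated molecules, by 2.0 kcal/mol. Going from the gas phase to the SMD (solvation model based on density) continuum model of acetonitrile at B3LYP-D3(BJ)/def2-SVP, in electronic energy, lowers the barrier, counted from the separated molecules, by 2.3 kcal/mol. And with a different solvent, going from the gas phase to a conductor-like polarizable continuum model of toluene at B3LYP-D3(BJ)/def2-SVP, in electronic energy, moves the barrier, counted from the separated molecules, by 1.0 kcal/mol: the two values count as about the same.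

Where does the step lead? The path ends with a reaction energy of -53.4 kcal/mol at B3LYP-D3(BJ)/def2-SVP in the gas phase, in electronic energy, between the minima at the two ends of the path. The same two minima give a reaction energy of -54.2 kcal/mol at ωB97M-V/def2-TZVP//B3LYP-D3(BJ)/def2-SVP in the gas phase, in electronic energy, between the minima at the two ends of the path. The free molecules give a reaction energy of -52.1 kcal/mol at ωB97M-V/def2-TZVP//B3LYP-D3(BJ)/def2-SVP in the gas phase, in electronic energy, between the separate, relaxed molecules of the two sides. The blind forecast of -58.0 kcal/mol for the reaction energy in electronic energy between the separate, relaxed molecules of the two sides at ωB97M-V/def2-TZVP//B3LYP-D3(BJ)/def2-SVP in the gas phase was 5.9 kcal/mol too low.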